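How high did the barrier of this rearrangement come out, and how did a forecast made from the structures alone compare?

Let us begin with what the forecaster could see, and what not. It saw the two structures, the bonds that change, the level and the medium, and it saw no number of the calculation. Here are those two structures, with labels on the reacting atoms: `FC(F)(F)[C:5]([C@@H:7](c1ccccc1)[CH2:3][CH:9]=[CH2:4])=[CH2:1]>>FC(F)(F)/[C:5](=[CH:7]\c1ccccc1)[CH2:1][CH2:4][CH:9]=[CH2:3]`. As drawn, from left to right, this step is a Cope rearrangement.

Read the left side atom by atom. C5 carries the trifluoromethyl group and a double bond to the methylene end C1. C5 is also joined to C7, which bears the phenyl group and a hydrogen. C7 is joined to C3, a methylene carbon, and C3 is bonded to C9, which has a double bond to the methylene end C4. So the chain C1, C5, C7, C3, C9, C4 holds a double bond at each of its two ends and the single bond C3-C7 in the middle. On the right side, C4-C1 is a new bond and C3-C7 is lost. C9-C3 rises to a double bond, and so does C7-C5. C4-C9 drops to a single bond, and so does C5-C1. The phenyl group now sits on C7, a double-bond carbon, and C5 still carries the trifluoromethyl group. The reacting atoms form a ring of six atoms at the transition state, and its shape is a boat.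

From these drawings the forecaster reasoned toward a barrier. The forecaster argued that the phenyl group on C7 should stabilise the transition state during the lengthening of C3-C7. The forecaster thought the trifluoromethyl group on C5 should have only a slight effect on the barrier. The forecaster expected the boat shape to cost energy through repulsion between the central carbons of the two allyl halves. It concluded that a parent-like barrier should be lowered by the phenyl group and raised by the boat. The forecaster expected the same phenyl group to push the geometry toward a dissociative one. It expected the breaking bond C3-C7 to be longer than the forming bond C4-C1. Even so, the forecaster expected a transition state that would be central overall.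

Now to the calculation, beginning with the energy. Energies are given in free energy (low modes after Grimme, 1 atm) at ωB97M-V/def2-TZVP//B3LYP-D3(BJ)/def2-SVP in the gas phase, unless something else is named, and a barrier is counted from the reactant at its lowest located minimum. Keeping the structures of the saddle point and of the minima on both sides as B3LYP-D3(BJ)/def2-SVP gave them, the barrier in free energy (low modes after Grimme, 1 atm) above the reactant at its lowest located minimum in the gas phase is 35.5 kcal/mol at B3LYP-D3(BJ)/def2-SVP, 34.7 kcal/mol at B3LYP-D3(BJ)/6-31G(d), 41.4 kcal/mol at M06-2X/6-31G(d), 38.8 kcal/mol at PBE0-D3(BJ)/def2-TZVP and 44.7 kcal/mol at ωB97M-V/def2-TZVP. The blind forecast of 36.0 kcal/mol for the barrier in free energy (low modes after Grimme, 1 atm) above the reactant at its lowest located minimum at ωB97M-V/def2-TZVP//B3LYP-D3(BJ)/def2-SVP in the gas phase was 8.7 kcal/mol too low.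

What does a continuum medium do to this barrier? Going from the gas phase to the SMD (solvation model based on density) continuum model of acetonitrile at B3LYP-D3(BJ)/def2-SVP, in electronic energy, moves the barrier, counted from the reactant at its lowest located minimum, by 0.7 kcal/mol, which counts as about the same. Going from the gas phase to the SMD (solvation model based on density) continuum model of toluene at B3LYP-D3(BJ)/def2-SVP, in electronic energy, moves the barrier, counted from the reactant at its lowest located minimum, by 0.6 kcal/mol, which counts as about the same. The overall balance of the step is a reaction energy of 0.4 kcal/mol in free energy (low modes after Grimme, 1 atm) between the separate, relaxed molecules of the two sides at ωB97M-V/def2-TZVP//B3LYP-D3(BJ)/def2-SVP in the gas phase.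

Next comes the geometry of the saddle point. On the breaking side the path starts from C3-C7 measuring 1.55 Å at the reactant end of the path, with C3-C7 measuring 2.21 Å at the transition state next. The forecast of 2.25 Å for C3-C7 was 0.04 Å too long, which counts as a hit. The bond that forms has its reference at the other end of the path, C4-C1 measuring 1.55 Å at the product end of the path, set against C4-C1 measuring 2.25 Å at the transition state. The forecast of 2.15 Å for C4-C1 was 0.10 Å too short, which counts as a hit.

Lengths alone leave the electrons out of the account. The charges are IAO charges and the bond orders are of Wiberg's kind, in the IAO basis, at B3LYP-D3(BJ)/def2-SVP. The charges at the breaking bond come next, with -0.24 e on C3 at the reactant end of the path and -0.26 e on C3 at the transition state. Its other end shows -0.10 e on C7 at the reactant end of the path and -0.11 e on C7 at the transition state. The saddle point itself has a C4-C1 bond order of 0.37 and a C3-C7 bond order of 0.40. The two bonds that end as double bonds carry a C9-C3 bond order of 1.46 and a C7-C5 bond order of 1.35. The two that end as single bonds carry a C4-C9 bond order of 1.49 and a C5-C1 bond order of 1.48. Along the path the bonds change in one stage.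

How far have the bonds come at that point? C4-C1 has made 37% of its change in bond order at the transition state, and C3-C7 has made 60% of its change in bond order. On average the two forming and breaking bonds stand at 48% of their change in bond order. The blind forecast that the transition state would be central holds: this is a central transition state.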